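The question is how high the barrier lies for `O(C[C@H](O)C[N:7]([C@@H]1CS(=O)(=O)CC1)CCC[CH2:5][Br:1])c1ccc2c(cc(-c3ccccc3)oc2c1)=O>>O=S1(=O)C[C@H](CC1)[N+:7]1(C[C@@H](O)COc2ccc3c(oc(cc3=O)-c3ccccc3)c2)[CH2:5]CCC1.[Br-:1]`, and how long N7-C5 and C5-Br1 are at the saddle point.

The forecaster saw the structures, the bonds that change and the medium, and it saw no number of the calculation. The drawing shows a ring closure in which an amine drives out bromide from its own chain. In the reactant, N7 carries three groups: a four-carbon chain whose terminal carbon C5 bears Br1, a ring carbon of the sulfone ring, and a side chain with a hydroxyl group that is linked through oxygen to the chromone. N7-C5 forms and C5-Br1 breaks. The product holds a new five-membered ring with a formal positive charge on its nitrogen, beside a bromide ion.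

The forecaster reasoned that the step would create a cation and an anion in the gas phase, which should push the barrier up. It thought the closing five-membered ring should help. The forecaster expected the tether to reach a nearly collinear approach at small cost. It judged the nitrogen a weak nucleophile, given the ring carbon on it and the electron-withdrawing sulfone. It also expected a weak contact of the hydroxyl hydrogen with the departing bromide to help. The forecaster concluded that these effects would offset one another, and it guessed a single value for the barrier. For the geometry it expected C5-Br1 to be stretched well beyond its normal length, because charge separation in the gas phase should demand substantial bond breaking. It expected N7-C5 to be clearly longer than the final bond yet fairly short, because the transition state should be late.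

A neural network potential named OrbMol v2 supplied geometries and energies. For the energies, the zero is the path's first minimum, in gas-phase electronic energy. The computation finds a barrier of 29.3 kcal/mol. The blind guess of 24.0 kcal/mol for the barrier lies 5.3 kcal/mol under the calculated value. For the overall step, the computed energies give a reaction energy that comes to 5.7 kcal/mol from start to end of the path, the products staying together as an ion pair. The path began from one initial conformer.

Now the geometry of the saddle point. The Wiberg bond orders come from GFN2-xTB. The computed structure carries an N7-C5 bond order of 0.36 at the saddle and a C5-Br1 bond order of 0.52. The product has an N7-C5 distance of 1.53 Å at the path's end, and the saddle point has N7-C5 measuring 1.98 Å at the saddle point. The forecast of 2.05 Å for N7-C5 is 0.07 Å longer than the calculated value. On the side of the leaving group, the reactant has C5-Br1 at 1.95 Å at the path's reactant end, and the saddle point has a C5-Br1 length of 2.54 Å at the saddle point. The guess of 2.60 Å for C5-Br1 is 0.06 Å longer than the calculated value. The potential was fitted to ωB97M-V in def2-TZVPD. The reaction energy is uphill only because nothing solvates the ions in the gas phase: in a polar solvent such a ring closure runs downhill, to the ammonium salt.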